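Notes to self, starting from the bonds: in `[CH2:2]=[CH:4][CH:5]=[CH2:6].COc1ccccc1[CH:1]=[O:8]>>COc1ccccc1[C@H:1]1[CH2:2][CH:4]=[CH:5][CH2:6][O:8]1`, C2-C1 and C6-O8 are the two that form. As drawn, no bond breaks in this step. Along the way, C2-C4 drops to a single bond, C5-C6 drops to a single bond, C1-O8 drops to a single bond, and C4-C5 rises to a double bond.

Reading the two ends of the arrow: C2 and C6 are the methylene ends of the four-carbon chain, C1 is the aldehyde carbon and O8 is its oxygen. The methoxy group sits on the aryl ring carbon beside the one that carries C1. The product has a new ring of six atoms, running O8, C1, C2, C4, C5, C6, with the aryl group on C1 and the ring's double bond between C4 and C5. C1 is drawn with a defined configuration in the product.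

As drawn, from left to right, this step is a hetero-Diels-Alder reaction of a diene with a heterodienophile.

The saddle point and the minima on both sides were optimised at B3LYP-D3(BJ)/def2-SVP, and each other level in these notes is a single point on those geometries. At that saddle point the reacting atoms form a ring of six atoms, and the shape is exo.

Open questions: what barrier does each level give for this one saddle point? What reaction energy does each give? And how far does each barrier sit from the value at the geometry's own level?

Unless something else is named, barriers are counted from the separated molecules and given in electronic energy, in the gas phase, at B3LYP-D3(BJ)/def2-SVP. The reference number for these notes is a barrier of 21.6 kcal/mol in electronic energy above the separated molecules at B3LYP-D3(BJ)/def2-SVP in the gas phase. For the whole step the calculation has a -22.9 kcal/mol reaction energy in electronic energy between the separate, relaxed molecules of the two sides at B3LYP-D3(BJ)/def2-SVP in the gas phase.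

Now one level after another. The first single point gives a barrier of 19.5 kcal/mol in electronic energy above the separated molecules at PBE0-D3(BJ)/def2-SVP//B3LYP-D3(BJ)/def2-SVP in the gas phase. For the whole step it has a -31.8 kcal/mol reaction energy in electronic energy between the separate, relaxed molecules of the two sides at PBE0-D3(BJ)/def2-SVP//B3LYP-D3(BJ)/def2-SVP in the gas phase. Set against B3LYP-D3(BJ)/def2-SVP, PBE0-D3(BJ)/def2-SVP//B3LYP-D3(BJ)/def2-SVP lowers the barrier, counted from the separated molecules, by 2.1 kcal/mol; both barriers are in electronic energy in the gas phase.

The next single point yields a barrier of 25.0 kcal/mol in electronic energy above the separated molecules at M06-2X/6-311+G(d,p)//B3LYP-D3(BJ)/def2-SVP in the gas phase. Over the whole step it yields a -25.8 kcal/mol reaction energy in electronic energy between the separate, relaxed molecules of the two sides at M06-2X/6-311+G(d,p)//B3LYP-D3(BJ)/def2-SVP in the gas phase. Set against B3LYP-D3(BJ)/def2-SVP, M06-2X/6-311+G(d,p)//B3LYP-D3(BJ)/def2-SVP raises the barrier, counted from the separated molecules, by 3.4 kcal/mol; both barriers are in electronic energy in the gas phase.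

The last single point comes to a barrier of 26.7 kcal/mol in electronic energy above the separated molecules at ωB97M-V/def2-TZVP//B3LYP-D3(BJ)/def2-SVP in the gas phase. Its entry for the whole step is a -24.9 kcal/mol reaction energy in electronic energy between the separate, relaxed molecules of the two sides at ωB97M-V/def2-TZVP//B3LYP-D3(BJ)/def2-SVP in the gas phase. Set against B3LYP-D3(BJ)/def2-SVP, ωB97M-V/def2-TZVP//B3LYP-D3(BJ)/def2-SVP raises the barrier, counted from the separated molecules, by 5.1 kcal/mol; both barriers are in electronic energy in the gas phase.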